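`Fc1cc(F)cc(/[CH:7]=[S+:1]/[O-:8])c1.CS[CH:3]=[CH2:9]`

Notes on this step, for later me. The ring to watch has five atoms: C7, S1 and O8 from one molecule, C3 and C9 from the other. As drawn: `Fc1cc(F)cc(/[CH:7]=[S+:1]/[O-:8])c1.CS[CH:3]=[CH2:9]>>CS[C@@H:3]1[C@@H:7](c2cc(F)cc(F)c2)[S:1][O:8][CH2:9]1`. As drawn, from left to right, this step is a 1,3-dipolar cycloaddition of a sulfine (a thiocarbonyl oxide) to an alkene.

Left side, one molecule at a time. In `[O-:8]/[S+:1]=[CH:7]/c1cc(F)cc(F)c1`, C7 carries one hydrogen and a benzene ring with two fluorine atoms, and S1 stands between C7 and O8, with a formal plus charge on S1 and a formal minus charge on O8. In `[CH2:9]=[CH:3]SC`, C3 carries the methylthio group and C9 is a bare methylene end. On the right, `CS[C@H:3]1[CH2:9][O:8][S:1][C@@H:7]1c1cc(F)cc(F)c1` has a five-membered ring that runs S1, O8, C9, C3, C7 and back to S1, with no formal charges left. Two bonds form: C7-C3 and O8-C9. C7-S1 drops to a single bond. C3-C9 drops to a single bond. The benzene ring on C7 and the methylthio group on C3 end up on neighbouring ring atoms, and S1 and O8 are bonded on both sides of the arrow.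

Two conventions for what comes next. Bond orders are Wiberg bond orders in the IAO basis. Unless something else is named, an energy here is an electronic energy at B3LYP-D3(BJ)/def2-SVP in the gas phase, and a barrier is counted from the complex of the two partners.

Where do C7 and C3 stand, and O8 and C9, at a point near the start of the stretch? 3% into the stretch of the path in which the bonds change, the electronic energy at B3LYP-D3(BJ)/def2-SVP in the gas phase stands at 9.1 kcal/mol above the complex of the two partners; C7-C3 is 2.72 Å long (bond order 0.05), O8-C9 is 2.49 Å long (0.07).

The transition state here is exo, with the methylthio group on C3 as the reference group. Where along the stretch does it lie? The transition state lies at 47% of the stretch of the path in which the bonds change. And how far have the bond changes come by then? Judged by how far the bond changes have come at the transition state, 38% on average (under 40% early, over 60% late), the transition state is early; the per cent of the stretch says where it lies on the way, which is another measure. The path has a single stage.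

How high is the barrier? The climb comes out as a barrier of 20.0 kcal/mol in electronic energy above the complex of the two partners at B3LYP-D3(BJ)/def2-SVP in the gas phase. Beside it stands a barrier of 28.2 kcal/mol in electronic energy above the complex of the two partners at ωB97M-V/def2-TZVP//B3LYP-D3(BJ)/def2-SVP in the gas phase.

What do C7-C3 and O8-C9 look like near the close of the stretch? 99% into the stretch of the path in which the bonds change, the electronic energy at B3LYP-D3(BJ)/def2-SVP in the gas phase stands at 17.4 kcal/mol below the complex of the two partners; C7-C3 is 1.77 Å long (bond order 0.88), O8-C9 is 1.45 Å long (0.95). At 99% of that stretch the path is not yet at its end: the energy there lies 11.3 kcal/mol above the minimum at the product end of the path. The calculation gives a reaction energy of -28.7 kcal/mol in electronic energy between the minima at the two ends of the path at B3LYP-D3(BJ)/def2-SVP in the gas phase.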